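Which bonds have to be made and broken here? Take the reaction as drawn, `c1ccc(O/[CH:7]=[CH:6]/[CH2:5][O:2][CH:3]=[CH2:8])cc1>>c1ccc(O[C@@H:7]([CH2:8][CH:3]=[O:2])[CH:6]=[CH2:5])cc1`: C8-C7 forms and O2-C5 breaks.

Now trace the atoms in the reactant. O2 is an ether oxygen with two carbon neighbours. On one side it carries the vinyl group, with C3 bonded to O2 and C8 as the methylene end. On the other side stands C5, a methylene carbon, and C5 is bonded to C6, which is doubly bonded to C7. C7 bears the phenoxy group, and the double bond between C6 and C7 is drawn trans. So the chain runs C8, C3, O2, C5, C6, C7, and its two ends are C8 and C7.

What happens to the bonds in between? C8-C3 is a double bond in the reactant, and it drops to a single bond. C6-C7 drops to a single bond as well. C3-O2 is a single bond in the reactant and rises to a double bond, and C5-C6 rises to a double bond too. All of these changes belong to the same step.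

What do you get? C3 now carries its hydrogen and a double bond to O2, which makes an aldehyde group, joined through C8 to C7. C5 and C6 make a new vinyl group on C7. C7 keeps the phenoxy group and its hydrogen, and with C6 and C8 it holds four different substituents, a stereocentre as drawn. None of the bonds of the phenyl ring stands among those that change. Nothing enters and nothing leaves: reactant and product have the same atoms, so this is a rearrangement, a Claisen rearrangement.

What must the path pass through? At the saddle point the reacting atoms C8, C7, C6, C5, O2 and C3 form a ring of six atoms, and its shape is a boat.

Energies are electronic, at B3LYP-D3(BJ)/def2-SVP; the barrier is counted from the minimum at the reactant end of the path; each number in a solvent rests on single points at the gas-phase geometries and is set against the gas phase; 0.5 kcal/mol or less counts as about the same. The calculation gives this step a barrier of 29.1 kcal/mol in the gas phase. The conductor-like model lowers the barrier by 2.0 kcal/mol in acetonitrile and lowers it by 1.1 kcal/mol in toluene. SMD lowers the barrier by 1.7 kcal/mol in acetonitrile and lowers it by 1.0 kcal/mol in toluene. The conductor-like model and SMD lie within 0.5 kcal/mol of each other in the barrier, for each solvent. Charges are IAO charges. The labelled atoms are the ether oxygen O2, the vinyl carbons C3 and C8, and the chain carbons C5, C6 and C7, and at them C8-C7 forms, O2-C5 breaks, C3-O2 rises to a double bond, C5-C6 rises to a double bond, C8-C3 drops to a single bond and C6-C7 drops to a single bond. Signs aside, the labelled atoms bear 0.30 e more charge at the transition state than at the reactant end of the path. Take 100 steps computed alike whose labelled atoms bear over 0.10 e more charge, signs aside, at the transition state: acetonitrile in the conductor-like model lowers the barrier in 64 of them, leaves it about the same in 20 and raises it in 16; this step is among the 64 with the lower barrier; in SMD acetonitrile lowers this step's barrier.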